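A forecaster had the drawn structures in front of it, along with the bonds that change, the level of theory, the medium and the question. It had no number from the calculation: no energy, no distance, no bond order.

The reaction on the page runs as follows: `C=C/[CH:5]=[N+:7](/C)[CH2-:6].NC(=O)[CH:8]=[CH2:1]>>C=C[C@H:5]1[N:7](C)[CH2:6][C@H:8](C(N)=O)[CH2:1]1`. As drawn, from left to right, this step is a 1,3-dipolar cycloaddition of an azomethine ylide to an alkene. Partner A is `C=C/[CH:5]=[N+:7](\[CH2-:6])C`, which bears C5, C6 and N7, and partner B is `[CH2:1]=[CH:8]C(N)=O`, which bears C1 and C8.

Start with the drawing. Partner A is a chain of three atoms, C5, N7 and C6, with a formal plus charge on N7 and a formal minus charge on C6. C5 carries a vinyl group, C6 is a methylene end, and N7 carries a methyl group. In partner B, C1 is the methylene end of the double bond and C8 carries the carbamoyl group. Two bonds form, C5-C1 and C6-C8, and a five-membered ring closes that holds N7 and all four of those carbons. C1-C8 drops to a single bond, and so does C5-N7.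

The forecaster pictured partner A as electron-rich and partner B as electron-poor. It expected the main interaction to run from the filled orbital of partner A into the empty orbital of partner B. The forecaster judged C6 to be the more nucleophilic end of partner A and the more open one. It expected C6-C8 to be the shorter of the two forming bonds at the transition state and C5-C1 the longer. That difference was expected to come from the vinyl group on C5 and the methyl group on N7 beside it. The forecaster reasoned that an unstabilized partner A should meet an activated alkene over a low barrier in the gas phase. It expected an early transition state with long forming bonds.

Now the calculation takes over. The setting, unless another is named: electronic energy, ωB97M-V/def2-TZVP//B3LYP-D3(BJ)/def2-SVP, the gas phase, with a barrier measured from the separated molecules. The path runs in one stage, and the saddle point has a single imaginary frequency of 289i cm-1. At that saddle point the reacting atoms form a ring of five atoms, in an endo arrangement, with the carbonyl of the carbamoyl group s-cis to the C1-C8 double bond.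

The next question is the height of the climb. The calculation gives a barrier that comes to 2.1 kcal/mol in electronic energy above the complex of the two partners at ωB97M-V/def2-TZVP//B3LYP-D3(BJ)/def2-SVP in the gas phase. Next comes a barrier that comes to -6.9 kcal/mol in electronic energy above the separated molecules at ωB97M-V/def2-TZVP//B3LYP-D3(BJ)/def2-SVP in the gas phase. The blind forecast of 6.0 kcal/mol for the barrier in electronic energy above the separated molecules at ωB97M-V/def2-TZVP//B3LYP-D3(BJ)/def2-SVP in the gas phase came out 12.9 kcal/mol too high. The separated molecules first bind to a complex that lies 9.0 kcal/mol below them; the saddle point lies above that complex and below the separated molecules: hence the minus sign.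

For the whole step, from the two partners to the finished ring, the calculation has a -69.0 kcal/mol reaction energy in electronic energy between the separate, relaxed molecules of the two sides at ωB97M-V/def2-TZVP//B3LYP-D3(BJ)/def2-SVP in the gas phase.

Then come the forming bonds themselves. The optimised structure has C5-C1 measuring 2.34 Å at the transition state. The forecast of 2.50 Å for C5-C1 came out 0.16 Å too long. On the carbamoyl side of the ring, the saddle point has C6-C8 measuring 2.48 Å. The forecast of 2.20 Å for C6-C8 came out 0.28 Å too short. In the finished ring the path ends with C5-C1 measuring 1.56 Å at the product end of the path and C6-C8 measuring 1.57 Å.

Distances are one way to read a saddle point, and bonding is another. By bond order is meant the Wiberg bond order in the IAO basis, by charge the IAO charge, at B3LYP-D3(BJ)/def2-SVP. The two new bonds come with a bond order of 0.30 for C5-C1 at the transition state and a bond order of 0.23 for C6-C8. Among the old bonds, the structure has a bond order of 1.24 for C5-N7, a bond order of 1.38 for N7-C6 and a bond order of 1.58 for C1-C8.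

These orders can be set against those of the finished ring. C5-C1 has covered 26% of the way to its product bond order, and C6-C8 has covered 19% of the way to its product bond order. On average the two forming bonds stand at 23% of their change in bond order. The blind forecast that the transition state would be early holds: this is an early transition state.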